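The forecaster thought at once of the two ester arms on nitrogen when shown the structures: `COC(=O)C[NH+:7](CC(=O)OC)[BH3-:6].[CH2:4]=[O:3]>>COC(=O)C[N:7](CC(=O)OC)[BH2:6].[CH3:4][OH:3]`.

The step drawn here, read from left to right, is a transfer of two hydrogens from an amine borane to a carbonyl group.

Partner A is `[BH3-:6][NH+:7](CC(=O)OC)CC(=O)OC`, which bears H7, B6, N7 and H6, and partner B is `[CH2:4]=[O:3]`, which bears O3 and C4.

What would those arms do to the climb? The forecaster reasoned that they pull electron density away from nitrogen. It argued that H7 should then be more acidic and easier to pass to O3. The forecaster thought the same arms would also make the hydrides on boron less hydridic and so slow that part of the transfer. It judged formaldehyde a carbonyl whose carbon should take a hydride as easily as any. The forecaster concluded that the barrier should sit somewhat above that of a bare amine borane with this aldehyde.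

And what would the top of the path look like? The forecaster expected the hydride to move ahead of the proton because it judged the carbonyl carbon the better acceptor. It reasoned that O3 would turn strongly basic only once negative charge built on it. The forecaster expected B6-H6 to be clearly stretched at the transition state. It also expected H7-O3 to stay long, with the proton still nearer to nitrogen. The forecaster concluded that the transition state should sit in the middle of the path.

Is there a single saddle point between the two ends? The calculation locates one, with a single imaginary frequency of 656i cm-1. Along the path the bonds change in one stage.

How high is that saddle point? The level is ωB97M-V/def2-TZVP//B3LYP-D3(BJ)/def2-SVP in the gas phase and the energies are given in electronic energy, unless something else is named; a barrier is counted from the complex of the two partners. The calculation gives a barrier of 12.9 kcal/mol in electronic energy above the complex of the two partners at ωB97M-V/def2-TZVP//B3LYP-D3(BJ)/def2-SVP in the gas phase. The blind forecast of 18.0 kcal/mol for the barrier in electronic energy above the complex of the two partners at ωB97M-V/def2-TZVP//B3LYP-D3(BJ)/def2-SVP in the gas phase came out 5.1 kcal/mol too high.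

Where does the path end? The step closes with a reaction energy in electronic energy between the minima at the two ends of the path at ωB97M-V/def2-TZVP//B3LYP-D3(BJ)/def2-SVP in the gas phase that comes to -25.3 kcal/mol.

What does it cost each molecule to take up its shape at the top? The electronic distortion energy of partner A at B3LYP-D3(BJ)/def2-SVP in the gas phase, 19.8 kcal/mol, is larger than that of partner B, 11.3 kcal/mol. Set against this is an electronic interaction energy of -32.1 kcal/mol between the two distorted partners at the transition state at B3LYP-D3(BJ)/def2-SVP in the gas phase.

Now the hydride, whose bond to boron must break. That bond appears as B6-H6 at 1.23 Å at the reactant end of the path, and then as B6-H6 at 1.37 Å at the transition state. The forecast of 1.40 Å for B6-H6 came out 0.03 Å too long, which counts as a hit.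

Where does the hydride stand relative to carbon? The new bond shows H6-C4 at 1.41 Å, on its way to H6-C4 at 1.11 Å at the product end of the path.

Next the proton, which sits between nitrogen and oxygen. Its two bonds come as H7-N7 at 1.13 Å at the transition state and H7-O3 at 1.38 Å. The forecast of 1.45 Å for H7-O3 came out 0.07 Å too long, which counts as a hit.

What remains is the question of how far the whole change has gone by the top of the path. The bond orders are of Wiberg's kind, in the IAO basis and the charges are IAO charges, at B3LYP-D3(BJ)/def2-SVP. The two bonds that only change their order stand as C4-O3 with a bond order of 1.42 at the transition state and B6-N7 with a bond order of 0.88. On the hydride's side, B6-H6 has covered 46% of the way to its product bond order, and H6-C4 has covered 43% of the way to its product bond order. On the proton's side, H7-N7 has covered 26% of the way to its product bond order, and H7-O3 has covered 28% of the way to its product bond order. On average the four forming and breaking bonds stand at 36% of their change in bond order. The blind forecast that the transition state would be central does not hold: the transition state is early.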